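Take the step drawn as `Br[C:6]#[CH:3].C[B:8](C)[Cl:4]>>C[B:8](C)/[C:6](Br)=[CH:3]\[Cl:4]`: where is the chlorine when the transition state is reached?

As drawn, from left to right, this step is a haloboration of an alkyne, boron and the halogen adding to one side over four centres. Partner A is `[CH:3]#[C:6]Br`, which bears C3 and C6, and partner B is `C[B:8](C)[Cl:4]`, which bears Cl4 and B8.

Start with what the drawing shows. In partner A a triple bond joins C6, which carries the bromine, to C3, which carries a hydrogen. In partner B the boron atom B8 holds two methyl groups and the chlorine Cl4. In the product C6 carries boron and bromine, C3 carries chlorine and hydrogen, and a double bond joins the two carbons. Two bonds form, C6-B8 and C3-Cl4, and one breaks, B8-Cl4.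

Anyone planning to use this step wants a few plain answers from the calculation. How do the three bonds stand at the saddle point? Does the chlorine let go of boron in step with its arrival on carbon? Which partner gives up electrons on the way? How high is the climb, and where does the step end?

Begin with the geometry. The optimised saddle point has C6-B8 at 1.78 Å and C3-Cl4 at 2.47 Å and B8-Cl4 at 1.99 Å at the transition state. For scale, the path starts with a B8-Cl4 distance of 1.79 Å at the reactant end of the path and ends with a C3-Cl4 distance of 1.75 Å at the product end of the path.

Distances alone leave open how much bonding has changed, and that needs a definition: bond orders are Wiberg bond orders in the IAO basis and charges are IAO charges, at B3LYP-D3(BJ)/def2-SVP. C6-B8 has made 56% of its change in bond order at the transition state, while C3-Cl4 has made 21% of its change in bond order and B8-Cl4 has made 37% of its change in bond order. C6-B8 is further along than C3-Cl4 at the transition state, because the bond order of C6-B8 at the transition state, 0.54, is larger than that of C3-Cl4, 0.21.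

Now the chlorine's transfer from boron to carbon. Along the path C3-Cl4 and B8-Cl4 change together, and along the path the bonds change in one stage. Where on the path does the saddle point lie? The transition state is early, and the three forming and breaking bonds have made 38% of their change in bond order on average at the transition state.

Next, the electrons. Partner A has given up 0.22 e of charge at the transition state, and partner B has taken up 0.22 e of charge at the transition state. On the carbon that receives the chlorine, the charge runs from C3 with a charge of -0.21 e at the reactant end of the path to C3 with a charge of -0.01 e at the transition state. On the chlorine itself it runs from Cl4 with a charge of -0.12 e at the reactant end of the path to Cl4 with a charge of -0.22 e at the transition state.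

That leaves the energy, and the terms for it come here: unless something else is named, barriers are counted from the complex of the two partners and given in free energy (harmonic, 1 M), in the gas phase, at B3LYP-D3(BJ)/def2-TZVP//B3LYP-D3(BJ)/def2-SVP. The calculation puts the step at a barrier of 27.6 kcal/mol above the complex of the two partners, in free energy (harmonic, 1 M) at B3LYP-D3(BJ)/def2-TZVP//B3LYP-D3(BJ)/def2-SVP in the gas phase. What does a continuum solvent do to the climb? At B3LYP-D3(BJ)/def2-SVP, in electronic energy, the SMD (solvation model based on density) continuum model of acetonitrile in place of the gas phase lowers the barrier, counted from the separated molecules, by 1.3 kcal/mol. As for where the step ends, the two minima are separated by a reaction energy of -13.2 kcal/mol between the minima at the two ends of the path, in free energy (harmonic, 1 M) at B3LYP-D3(BJ)/def2-TZVP//B3LYP-D3(BJ)/def2-SVP in the gas phase.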